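Which bonds change in the step `[CH:8]#[N+:5][CH2-:1].CCO[C:4]#[CH:6]>>CCO[C:4]1=[CH:6][CH:8]=[N:5][CH2:1]1`, and how high is its barrier? In the left-hand molecule, C1 is a methylene end with a formal negative charge, bonded to N5, which carries the formal positive charge; C8 bears one hydrogen and is triple-bonded to N5. In the right-hand molecule, an ethoxy group sits on C4 through its oxygen, and C6 is the terminal alkyne carbon with one hydrogen. As drawn, from left to right, this step is a 1,3-dipolar cycloaddition of a nitrile ylide to an alkyne. Two bonds form: C8-C6 joins the two hydrogen-bearing carbons, and C1-C4 joins the methylene end to the ethoxy-bearing carbon. The C6-C4 triple bond is drawn double in the product. The product has a new five-membered ring, with N5 now neutral and double-bonded to C8, and C1 a neutral methylene. The geometries come from B3LYP-D3(BJ)/def2-SVP; the barriers, electronic energies in the gas phase, count from the separated molecules. 7.3 kcal/mol at B3LYP-D3(BJ)/def2-SVP, 8.6 kcal/mol at B3LYP-D3(BJ)/def2-TZVP: this step's barrier moves by +1.3 kcal/mol between the two. Computed alike, 415 steps of its class show a median move of +1.6 kcal/mol; eight of ten moves range from +1.3 kcal/mol to +2.2 kcal/mol: this step lies at the lower edge of that span. The barrier at B3LYP-D3(BJ)/def2-SVP with the class's median added came within 0.6 kcal/mol of the barrier at B3LYP-D3(BJ)/def2-TZVP in eight of ten or more of these steps: allow for as much on a next step of the class. Taken as it is, this step's barrier at B3LYP-D3(BJ)/def2-SVP misses the one at B3LYP-D3(BJ)/def2-TZVP by 1.3 kcal/mol; the sum with the median is 8.9 kcal/mol, 0.3 kcal/mol the distance left: within the allowance. The 415 steps counted include this step.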